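Look at the two reacting atoms in `c1ccc(-c2ccccc2)c(NC(c2c(non2)[O-:3])=O)c1.[CH3:8][Br:7]>>c1cc(-c2ccccc2NC(=O)c2nonc2[O:3][CH3:8])ccc1.[Br-:7]`. O3 carries the formal negative charge and sits on a carbon of a five-membered ring that holds two nitrogens and one oxygen. The ring carbon next to it bears the amide group, whose nitrogen carries a phenyl ring with a second phenyl ring on its neighbouring carbon. C8 is a methyl carbon bearing Br7. Between the two sides, O3-C8 forms and C8-Br7 breaks.

As drawn, the step is a halide displacement at carbon by an aryloxide.

How high is the barrier of this step? Is that one number or several? Which kind of energy do you quote, and from where do you count it?

Let us fix the terms: barriers count from the separated molecules, in gas-phase electronic energy, save where noted. The origin of both geometries and energies is OrbMol v2 (a neural network potential).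

Now the first number. In the calculation, the step has a barrier of 7.8 kcal/mol above the isolated molecules, in electronic energy. The barrier comes from a single starting conformer.

What happens when you leave bare electronic energy? The next kind of energy here is free energy, with low modes treated after Grimme. That treatment scores each vibration somewhere between a plain oscillator and a free rotor, the softer the vibration the closer to the rotor. Free energy (Grimme's treatment of low modes, 298 K, 1 atm) instead of electronic energy lifts the barrier measured from the separate molecules by 11.5 kcal/mol. You can write that as a barrier of 19.3 kcal/mol above the separated molecules, in free energy.

And the zero of the count? With two partners, you have a choice: the separated molecules, or the bound pair that they form. Counting from the two partners' complex instead of the separate molecules puts 9.3 kcal/mol on the electronic barrier. For this step, that means a barrier of 17.1 kcal/mol above the complex of both partners, in electronic energy. The fourth figure for this one saddle point is a barrier of 18.2 kcal/mol above the complex of both partners, in free energy. The potential mimics ωB97M-V in def2-TZVPD.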